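A: Take the reactant, `C/[CH:5]=[C:9](\N)[C:8](C)(O)[OH:10]`. C8 carries a methyl group and two hydroxyl groups. Its neighbour C9 bears an amino group and is doubly bonded to C5, and C5 has a methyl group of its own.

B: Which of those groups take part?

A: That depends on the channel. Channel 2 is drawn as `C/[CH:5]=[C:9](\N)[C:8](C)(O)[OH:10]>>C[CH:5]([OH:10])/[C:9](N)=[C:8](/C)O`. In the reactant the hydroxyl oxygen O10 sits on C8; in the product it sits on C5. C5-O10 forms and C8-O10 breaks. C5-C9 drops to a single bond and C9-C8 rises to a double bond. The product is one molecule, `C/C(O)=C(\N)C(C)O`.

B: And the other channel?

A: Channel 1 labels the same reactant differently: `C/C=C(\N)[C:8](O)([OH:3])[CH3:1]`. C1 is the methyl carbon on C8, and O3 is a hydroxyl oxygen on C8. The reaction is `C/C=C(\N)[C:8](O)([OH:3])[CH3:1]>>C/C=C(\N)[C:8](O)=[O:3].[CH4:1]`. C1-H3 forms, while O3-H3 and C8-C1 break. C8-O3 rises to a double bond. The products are two molecules, `C/C=C(\N)C(=O)O` and methane, `C`.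

B: What is the ring size at each saddle point?

A: In both channels the reacting atoms form a ring of four atoms: C5, C9, C8 and O10 in channel 2; C1, H3, O3 and C8 in channel 1.

B: What would one expect from the structures alone, with no number in hand?

A: The forecaster reasoned that a methyl group would be a poor leaving fragment. It thought that nothing in the molecule would assist channel 1. It reasoned that the hydrogen would have to reach a carbon with no polarization to help.

B: And channel 2?

A: The forecaster expected charge separation to assist that shift. Stretching C8-O10 should develop positive character at C8. The forecaster reasoned that the remaining hydroxyl oxygen and the amino group would stabilize that charge, though it was probably mistaken about the amino group, which sits on the middle carbon of the allyl unit and cannot share the charge by resonance. The forecaster expected that channel 2 would have the lower barrier, and it guessed the size of that gap too. The level is B3LYP-D3/TZVP in the gas phase and the energies are given in electronic energy, unless something else is named; a barrier is counted from the reactant as the data set optimised it on its own. The energies are the RGD1 data set's own, at B3LYP-D3/TZVP; the set assigned each saddle point to its reaction with a trained classifier and reports no path followed from any of them at a DFT level; bond orders and charges are ours, at B3LYP-D3(BJ)/def2-SVP on the data set's geometries. The blind forecast that channel 2 would have the lower barrier holds: the barrier in electronic energy at B3LYP-D3/TZVP in the gas phase (above the reactant as the data set optimised it on its own) on channel 1, 74.9 kcal/mol, is higher than that on channel 2, 65.6 kcal/mol. As for the gap: the blind forecast of 35.0 kcal/mol for the gap by which channel 2 would lie below the other, both barriers taken in electronic energy at B3LYP-D3/TZVP in the gas phase (above the reactant as the data set optimised it on its own), came out 25.7 kcal/mol too large.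

B: What do the two saddle points look like?

A: By bond order is meant the Wiberg bond order in the IAO basis, at B3LYP-D3(BJ)/def2-SVP on the data set's geometries. Take channel 2: C5-O10 has made 33% of its change in bond order at the transition state of channel 2, and C8-O10 has made 74% of its change in bond order. Over that pair, the two forming and breaking bonds have made 54% of their change in bond order on average.

B: And channel 1, with its three bonds?

A: Here C1-H3 has made 30% of its change in bond order at the transition state of channel 1, and O3-H3 has made 53% of its change in bond order. For the carbon-carbon bond, C8-C1 has made 66% of its change in bond order. Over all of them, the three forming and breaking bonds have made 50% of their change in bond order on average.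

B: Where does that leave the two barriers?

A: The barrier in electronic energy at B3LYP-D3/TZVP in the gas phase (above the reactant as the data set optimised it on its own) of channel 2 lies 9.3 kcal/mol below that of channel 1. No winner is named among these channels: the data set holds further channels from this reactant that are not told here.

B: What sets the two saddle points apart?

A: They share one feature: the transition state is central in both channels. The contrast lies in the balance among the changing bonds: the synchronicity at the transition state of channel 1, 0.80, is larger than that at the transition state of channel 2, 0.62.

B: And within each channel?

A: At the transition state of channel 2, C8-O10 is further along than C5-O10, and at the transition state of channel 1, C1-H3 is less advanced than C8-C1.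

B: What about the two sides of each reaction?

A: Channel 1 gives two molecules and channel 2 gives one. On the energies of the two sides: the reaction energy in electronic energy at B3LYP-D3/TZVP in the gas phase (between the molecules of the two sides, each as the data set optimised it on its own) on channel 1, -10.6 kcal/mol, is lower than that on channel 2, 9.0 kcal/mol.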